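`N#CC[C:2](CC#N)=[C:1]=O.C[C:3]#[CH:6]>>C[C:3]1=[CH:6][C:1](=O)[C:2]1(CC#N)CC#N`

`CO[C:2](OC)=[C:1]=O.C[C:3]#[CH:6]>>CO[C:2]1(OC)[C:1](=O)[CH:6]=[C:3]1C`

Read from left to right, both reactions drawn here are of one class: each is a [2+2] cycloaddition of a ketene with an alkyne to a cyclobutenone.

The single change between the two structures is the pair of groups on C2: the cyanomethyl member carries two cyanomethyl groups on that atom, the methoxy member two methoxy groups. C2 is itself an atom that gains a bond, so the varied groups sit directly on a reacting atom. In the cyanomethyl member each group is joined to C2 through a methylene carbon, which bears the cyano group; in the methoxy member each is joined to C2 through oxygen, which bears a methyl group. Each ketene has C2 doubly bonded to C1, and C1 doubly bonded to oxygen. The partner in both members is propyne, whose C3 bears a methyl group and whose C6 bears a hydrogen, with a triple bond between them. Two bonds form, C2-C3 and C1-C6, and no bond breaks as drawn. C2-C1 drops to a single bond, and the triple bond C6-C3 becomes a double bond. Each product is a cyclobutenone with a ring of four carbon atoms. In that ring C1 is the carbonyl carbon, C6 carries the hydrogen and is doubly bonded to C3, C3 keeps the methyl group, and C2 holds both varied groups between C1 and C3.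

All barriers here are electronic energies in the gas phase; either member's barrier starts from the separated molecules; two barriers that lie 1.0 kcal/mol or less apart count as too close to call; both levels are asked on one set of geometries, optimised at B3LYP-D3(BJ)/def2-SVP. At M06-2X/def2-TZVP, the cyanomethyl member has a barrier of 24.9 kcal/mol and the methoxy member one of 12.4 kcal/mol: the two lie 12.5 kcal/mol apart, and the methoxy member has the lower barrier. For the cyanomethyl member the barrier at ωB97M-V/def2-TZVP is 23.7 kcal/mol, for the methoxy member it is 13.0 kcal/mol; the gap is 10.7 kcal/mol, and the lower barrier is the methoxy member's. With the change of level the cyanomethyl member's barrier moves by -1.2 kcal/mol and the methoxy member's by +0.6 kcal/mol; the gap between the two, counted as the methoxy member's barrier less the cyanomethyl member's, changes from -12.5 kcal/mol to -10.7 kcal/mol, by 1.8 kcal/mol. Across 68 counted pairs of 57 reactions in this class, barriers move by 0.6 kcal/mol in the median, gaps by 0.5 kcal/mol, each taken without its sign; in eight of ten pairs the gap moves by 1.2 kcal/mol at most; counted over the 56 pairs whose gap is called at M06-2X/def2-TZVP: the same order at ωB97M-V/def2-TZVP in 56, the other order in none, too close to call in none; the count holds this pair too. When a further pair of the class is taken up, the gap at ωB97M-V/def2-TZVP is usually found within 1.2 kcal/mol of the gap at M06-2X/def2-TZVP; a barrier by itself moves by 0.6 kcal/mol in the median, more than a gap (0.5 kcal/mol) but less than twice as far; the 1.2 kcal/mol comes from the spread of the gaps' moves and holds nothing of the error of either level. The gap of this pair moves by 1.8 kcal/mol, which lies beyond the 1.2 kcal/mol of eight in ten; and the order stands: the lower barrier is the methoxy member's at M06-2X/def2-TZVP and at ωB97M-V/def2-TZVP.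

How often such an estimate holds was counted on some computed cases of the class; for further cases it may hold less often.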